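`[CuH:3]<-1(<-[C]2N(c3c(C)cc(cc3C)C)CCN2c2c(cc(cc2C)C)C)<-[CH2:1]=[CH:4]1Cn1c(=O)n2cncc2cn1`

Hydrogen H3, a ring carbon flanked by nitrogens, and the alkene C1-C4 all sit on Cu3. I write the step out: `[CuH:3]<-1(<-[C]2N(c3c(C)cc(cc3C)C)CCN2c2c(cc(cc2C)C)C)<-[CH2:1]=[CH:4]1Cn1c(=O)n2cncc2cn1>>[Cu:3](<-[C]1N(CCN1c1c(cc(cc1C)C)C)c1c(C)cc(cc1C)C)[CH2:1][CH2:4]Cn1ncc2cncn2c1=O`. Arrows in the drawing mark ligand atoms that lend electrons to the metal, and neighbouring carbons with arrows are held side-on as one unit. At the start Cu3 bears a dimesityl imidazolidinylidene carbene. I look at the alkene next. C1 is its bare methylene end. C4 carries a methylene group, and that group ends on a nitrogen of a fused ring pair. The rings share a nitrogen, and a carbonyl sits between those ring nitrogens. What can the metal do with a hydrogen and an alkene on the same centre? The drawing shows an insertion of an alkene into a copper-hydrogen bond that leaves copper on the end carbon. Which atoms change partners? By the drawing, C4-H3 forms, and Cu3-H3 and Cu3-C4 break. Does the opposite orientation of the alkene enter my account? The direction of addition was set by the drawing and not found by the calculation, and the direction with Cu3 on C4 is not told here. Does the fused ring pair or the carbonyl take part? No other reactive group of the molecule was tried. What about the steps around this one? The other steps of the cycle were not computed. Which spin state do I take? All three points were computed with paired spins, as a singlet. The energies and structures are those of OrbMol v2 (a neural network potential); the potential was trained to reproduce ωB97M-V/def2-TZVPD, and a small network, taught at that level on copper hydride insertions that leave copper on the inner carbon and on like steps at other metals, but on none that leave copper on the end carbon, corrected both geometries and energies. Now I follow the moving hydrogen. How far does it stretch from the metal on the way up? In the first minimum Cu3-H3 is 1.57 Å, at the saddle point 1.62 Å. How far along is its new partner at the saddle? C4-H3 is 1.58 Å at the saddle. Does Cu3 let go of C4 by then? Cu3-C4 is 2.03 Å both in the first minimum and at the transition state. What happens to the alkene itself? C4-C1 passes from 1.38 Å in the first minimum to 1.44 Å at the saddle point. What can I say about the far side? No bond lengths are given for the end, as too few were checked. I read the second minimum from the drawing instead. There Cu3 carries the carbene and C1, and C4 has taken H3. The alkyl chain runs from Cu3 through C1 and C4 to the fused ring pair. What does the climb cost? Counting starts at the first minimum, with gas-phase electronic energy. I find a saddle point 14.3 kcal/mol above the start. A single starting conformer lies behind the barrier. Where does the step finish? Counted from the start, the final form is 22.0 kcal/mol lower. That leaves 36.3 kcal/mol for the reverse step. One caution stays with me. Electronic energies hold no zero-point energy, and a hydrogen moves in this step.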